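Start with the bonds, as you always do. In `C=[C:8](O)[C:6](=O)[NH:2]C` two bonds break, N2-H2 and C6-C8, and one bond forms, C8-H2. What does that leave you with? Two molecules: `C[N:2]=[C:6]=O`, which keeps N2 and C6, and `C=[CH:8]O`, which keeps C8 and now carries H2. In the drawn structures N2-C6 rises to a double bond.

Now follow H2 on its way. It starts on N2 and ends on C8, and between these two atoms stands C6. So which atoms have to come round to each other at the saddle point? N2, C6, C8 and H2: the reacting atoms form a ring of four atoms there.

That is the step as you read it off the structures. The open questions are these. How high is the barrier for such a transfer of hydrogen across the amide carbon? And how far does the number depend on the level that is asked?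

Before any energy, a word on conventions: the level is B3LYP-D3(BJ)/def2-SVP in the gas phase and the energies are given in electronic energy, unless something else is named; a barrier is counted from the minimum at the reactant end of the path. The saddle point and the minima on both sides were optimised at this level, and every other level is a single point on those structures.

For the height of the saddle point, the barrier in electronic energy above the minimum at the reactant end of the path in the gas phase, always with the saddle point and the minima on both sides as optimised at B3LYP-D3(BJ)/def2-SVP, comes to 77.6 kcal/mol at B3LYP-D3(BJ)/def2-SVP, 81.0 kcal/mol at M06-2X/def2-TZVP and 80.5 kcal/mol at ωB97M-V/def2-TZVP.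

What about the two ends of the path? The geometry's own level yields a 9.8 kcal/mol reaction energy in electronic energy between the minima at the two ends of the path at B3LYP-D3(BJ)/def2-SVP in the gas phase. Next you have a 10.1 kcal/mol reaction energy in electronic energy between the minima at the two ends of the path at M06-2X/def2-TZVP//B3LYP-D3(BJ)/def2-SVP in the gas phase. The third level in the row returns an 11.6 kcal/mol reaction energy in electronic energy between the minima at the two ends of the path at ωB97M-V/def2-TZVP//B3LYP-D3(BJ)/def2-SVP in the gas phase.

Now set the other two barriers against the geometry's own level, in the same order. For the second level, in electronic energy in the gas phase, the change from B3LYP-D3(BJ)/def2-SVP to M06-2X/def2-TZVP//B3LYP-D3(BJ)/def2-SVP raises the barrier, counted from the minimum at the reactant end of the path, by 3.3 kcal/mol. For the third, in electronic energy in the gas phase, the change from B3LYP-D3(BJ)/def2-SVP to ωB97M-V/def2-TZVP//B3LYP-D3(BJ)/def2-SVP raises the barrier, counted from the minimum at the reactant end of the path, by 2.8 kcal/mol.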